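For the step `[OH+]=C([CH:9]=[CH2:3])/[CH:5]=[CH:2]/c1ccoc1>>OC1=[CH:5][C@H:2](c2ccoc2)[CH2:3][CH+:9]1`, how high is the barrier, and how far does that number differ from one level of theory to another?

C3-C2 is the one bond to be made, and the drawing shows no bond broken outright. C3-C9 drops to a single bond, and C5-C2 drops to a single bond, as does the protonated carbonyl's C=O, while the bond from C5 to the carbonyl carbon rises to a double bond. C2 carries the furan ring, and C3 is the terminal methylene carbon of the vinyl arm. The new ring has five carbons: C2, C3, C9, C5 and the carbon bearing oxygen. The formal positive charge stands on oxygen in the reactant and on C9 in the product. As drawn, from left to right, this step is a Nazarov cyclisation.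

The saddle point and the minima on both sides were optimised at B3LYP-D3(BJ)/def2-SVP in gas phase; B3LYP-D3(BJ)/6-31G(d) and PBE0-D3(BJ)/def2-SVP enter as single points on those geometries. How high does the saddle point stand at the level of the geometry, and what do the two other levels give on the same structures?

What follows is electronic energy at B3LYP-D3(BJ)/def2-SVP in the gas phase wherever nothing else is named, with each barrier counted from the minimum at the reactant end of the path. For the climb from `C=CC(=[OH+])/C=C/c1ccoc1` to the saddle point, the calculation has a barrier in electronic energy above the minimum at the reactant end of the path at B3LYP-D3(BJ)/def2-SVP in the gas phase that comes to 25.6 kcal/mol. With the basis set exchanged, the single points give a barrier in electronic energy above the minimum at the reactant end of the path at B3LYP-D3(BJ)/6-31G(d)//B3LYP-D3(BJ)/def2-SVP in the gas phase that comes to 25.6 kcal/mol. With the original basis set kept and the functional exchanged, they give a barrier in electronic energy above the minimum at the reactant end of the path at PBE0-D3(BJ)/def2-SVP//B3LYP-D3(BJ)/def2-SVP in the gas phase that comes to 21.5 kcal/mol.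

Now the reaction energies. Between `C=CC(=[OH+])/C=C/c1ccoc1` and `OC1=C[C@H](c2ccoc2)C[CH+]1` the calculation places a reaction energy in electronic energy between the minima at the two ends of the path at B3LYP-D3(BJ)/def2-SVP in the gas phase that comes to 16.5 kcal/mol. The exchanged basis set gives a reaction energy in electronic energy between the minima at the two ends of the path at B3LYP-D3(BJ)/6-31G(d)//B3LYP-D3(BJ)/def2-SVP in the gas phase that comes to 17.2 kcal/mol. The exchanged functional gives a reaction energy in electronic energy between the minima at the two ends of the path at PBE0-D3(BJ)/def2-SVP//B3LYP-D3(BJ)/def2-SVP in the gas phase that comes to 9.9 kcal/mol.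

What remains is the shift of each single-point barrier, taken in the same order of levels. For the exchanged basis set, set against B3LYP-D3(BJ)/def2-SVP, B3LYP-D3(BJ)/6-31G(d)//B3LYP-D3(BJ)/def2-SVP moves the barrier, counted from the minimum at the reactant end of the path, by 0.0 kcal/mol, which counts as about the same, both in electronic energy in the gas phase. For the exchanged functional, set against B3LYP-D3(BJ)/def2-SVP, PBE0-D3(BJ)/def2-SVP//B3LYP-D3(BJ)/def2-SVP lowers the barrier, counted from the minimum at the reactant end of the path, by 4.1 kcal/mol, both in electronic energy in the gas phase.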